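`C[Si](C)(C)c1cc[c:1](-[c:5]2[n:9][o:8][c:6](=O)[o:4]2)cn1`

The bonds to be made and broken, C1-N9 on one side and C1-C5, N9-O8 and C6-O4 on the other, stand between the labelled atoms of this reaction: `C[Si](C)(C)c1cc[c:1](-[c:5]2[n:9][o:8][c:6](=O)[o:4]2)cn1>>C[Si](C)(C)c1cc[c:1]([N:9]=[C:5]=[O:4])cn1.O=[C:6]=[O:8]`. As drawn, from left to right, this step is a loss of carbon dioxide from a dioxazolone to an isocyanate (the Lossen type).

What carries the reacting ring? A pyridine ring with two substituents. The trimethylsilyl group stands on the ring carbon next to the ring nitrogen. Para to that carbon lies C1, and C1 bears the dioxazolone through C5.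

How is the dioxazolone built? It is a five-membered ring of C5, N9, O8, C6 and O4. C5 is bonded to N9 and to O4, N9 to O8, O8 to C6, and C6 back to O4. C6 also carries a carbonyl oxygen outside the ring.

What stands around each atom that takes part? Both ring neighbours of C1 bear hydrogen, and one of these neighbours is bonded to the ring nitrogen. N9 bears no hydrogen and sits between C5 and O8. O8 and O4 each link two ring atoms, and both are bonded to C6.

Which bonds are new in the products? C1-N9 forms, and C1 now bears N9 in place of C5. C5-O4 rises to a double bond, and C5 stands between N9 and O4 as the central carbon of the isocyanate. O8-C6 rises to a double bond, and C6 departs with O8 and its carbonyl oxygen as carbon dioxide, a separate molecule. The pyridine ring and its trimethylsilyl group stand in the isocyanate as they stood in the reactant.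

Counted from the reactant at its lowest located minimum: electronic energies, gas phase, geometries from B3LYP-D3(BJ)/def2-SVP throughout. From B3LYP/def2-SVP to B3LYP-D3(BJ)/def2-SVP this step's barrier goes from 42.4 kcal/mol to 42.0 kcal/mol: by -0.4 kcal/mol. Among the 132 steps of its class computed alike the median move is -0.3 kcal/mol; between -0.5 kcal/mol and -0.1 kcal/mol lie eight of ten: this step lies inside that span. For a next step of this class computed alike: add the class's median to the barrier at B3LYP/def2-SVP and allow for 0.2 kcal/mol: so near the sum came to the barrier at B3LYP-D3(BJ)/def2-SVP in eight of ten or more of these steps. Held against this step: the sum, 42.1 kcal/mol, lies 0.1 kcal/mol from the barrier at B3LYP-D3(BJ)/def2-SVP, 42.0 kcal/mol: inside the allowance.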